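The forecaster could see the two drawn structures, the list of bonds that change, and the method to be used; it could see no energy and no distance from the calculation. The reactant is `[H]/[O+]=N/[N:5]([N-:6]C)[CH3:7]` and the product is `C[N:6](/[N:5]=N/O)[CH3:7]`. As drawn, the reactant carries a formal positive charge on the oxygen and a formal negative charge on N6, while the product is drawn without formal charges. N5 and N6 are bonded to each other on both sides. The methyl carbon C7 sits on N5 in the reactant and on N6 in the product. C7-N5 breaks and C7-N6 forms, and the three reacting atoms make a three-membered ring at the saddle point.

From these drawings the forecaster reasoned that the charge-separated reactant would be high in energy and that the neutral product would be the more stable side. The forecaster pictured N6 as a strong nucleophile, and it thought that the bond from C7 to N5 should be weakened by the neighbouring cationic centre. The forecaster argued that a methyl shift over a short nitrogen-nitrogen bond would cost something all the same. It expected the barrier to lie at the cheap side of what alkyl shifts cost. The forecaster concluded that a step releasing so much energy should have a transition state close to the reactant in shape. It expected the breaking bond to be stretched only a little, and it expected the forming bond to be the longer of the two.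

Now the calculation, beginning with the geometry. At the three-membered ring the calculation gives C7-N6 at 2.05 Å and C7-N5 at 1.87 Å at the transition state. A word on the electronic measures: the charges are IAO charges and the bond orders are of Wiberg's kind, in the IAO basis, at B3LYP-D3(BJ)/def2-SVP on the data set's geometries. With these the calculation gives a C7-N6 bond order of 0.39 at the transition state and a C7-N5 bond order of 0.46. On how far each has changed: C7-N6 has made 38% of its change in bond order, and C7-N5 has made 52% of its change in bond order. On both bonds at once: the two forming and breaking bonds have made 45% of their change in bond order on average. The charges on the ring atoms come out as -0.22 e on N6, -0.23 e on C7 and 0.01 e on N5.

The next question is how high the saddle point stands. On the energies: what follows is electronic energy at B3LYP-D3/TZVP in the gas phase wherever nothing else is named, with each barrier counted from the reactant as the data set optimised it on its own. The saddle point and the energies, at B3LYP-D3/TZVP, come from the RGD1 data set, which assigned the saddle point to this reaction with a trained classifier and reports no path followed from it at a DFT level; ours, on the data set's geometries, are the bond orders and charges, at B3LYP-D3(BJ)/def2-SVP. For the methyl shift the calculation gives a barrier of 59.2 kcal/mol in electronic energy at B3LYP-D3/TZVP in the gas phase (above the reactant as the data set optimised it on its own). Between the two sides it gives a -18.9 kcal/mol reaction energy in electronic energy at B3LYP-D3/TZVP in the gas phase (between the molecules of the two sides, each as the data set optimised it on its own). For the way back it gives a reverse barrier of 78.0 kcal/mol in electronic energy at B3LYP-D3/TZVP in the gas phase (above the product as the data set optimised it on its own).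

That leaves the verdicts, item by item. On the forming bond: the blind forecast of 2.05 Å for C7-N6 at the transition state came out exactly right, which counts as a hit. On the breaking bond: the forecast of 1.95 Å for C7-N5 came out 0.08 Å too long, which counts as a hit. On the look of the saddle point: the blind forecast that the transition state would be early does not hold: the saddle point is central. On the height of the climb: the blind forecast of 28.0 kcal/mol for the barrier in electronic energy at B3LYP-D3/TZVP in the gas phase (above the reactant as the data set optimised it on its own) came out 31.2 kcal/mol too low.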